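`C1O[C@@H:5]2[C@H:7]1[C@@H:9]2[CH3:3]>>[CH4:3].C1O[CH:5]=[C:9]=[CH:7]1`

As drawn, a cyclopropane ring bearing a methyl group and a hydrogen on one carbon is fused to a four-membered ring holding one oxygen. Methane leaves, and a five-membered ring with two cumulated double bonds stays. C3-H9 forms; C9-H9, C3-C9 and C7-C5 break.

Which has come furthest at the transition state: the bond from the ring carbon to its methyl group, the bond from that carbon to its hydrogen, the new bond in methane, or the bond shared by the two rings?

The reactant is `C1O[C@@H:5]2[C@H:7]1[C@@H:9]2[CH3:3]`, and the products are `[CH4:3]` and `C1O[CH:5]=[C:9]=[CH:7]1`. For methane and the ring compound, where the path ends, the product molecules lie side by side in one complex.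

Bond by bond, the Wiberg order (IAO basis, at B3LYP-D3(BJ)/def2-SVP) at the reactant end of the path, then at the transition state, then at the product end: C3-H9 0.00, 0.40, 0.97; C9-H9 0.94, 0.52, 0.00; C3-C9 1.02, 0.53, 0.00; C7-C5 0.94, 0.81, 0.21; C9-C7 0.95, 1.11, 1.60; C9-C5 0.96, 1.11, 1.35.

C3-C9 joins the methyl carbon to the cyclopropane carbon, and C7-C5 is the bond shared by the two rings; of the bonds that form or break, C3-C9, which breaks, has come furthest at the transition state, 49% of its change in bond order, and C7-C5, which breaks, least, 18%.

A synchronicity of 1 would mean that the bonds that form or break (C3-H9, C9-H9, C3-C9 and C7-C5) have all gone through the same share of their change in bond order at the transition state; it is 0.83, and the bonds that only change their order are not counted in it.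

Again reactant end, transition state, product end of the path: the named atoms' IAO charges, at B3LYP-D3(BJ)/def2-SVP, in e: H9 0.13, 0.21, 0.15; C9 -0.13, -0.25, -0.44; C3 -0.39, -0.45, -0.54; C7 -0.18, -0.16, -0.07; C5 0.08, 0.09, 0.19.

C9 is the cyclopropane carbon that bears the methyl group and H9 in the reactant and stands between the two double bonds in the ring product; among the named atoms C9 has become more negative by 0.12 e on the way to the transition state, more than any other.

Most of the shift in charge on the named atoms comes after the transition state.

Added up over the changing bonds that end at one atom, the Wiberg orders at the reactant end of the path, at the transition state and at the product end come to: C9 (C9-H9, C3-C9, C9-C7 and C9-C5): 3.87, 3.27, 2.95, at the transition state neither lowest nor highest by as much as 0.10.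

For the loss of methane from the cyclopropane carbon the calculation gives a barrier of 96.1 kcal/mol in electronic energy above the minimum at the reactant end of the path at ωB97M-V/def2-TZVP//B3LYP-D3(BJ)/def2-SVP in the gas phase.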